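In `CS[C:1]1=[CH:11][C@:9]2(c3ccccc3)[CH:4]=[CH:10][C@H:5]1[C:6](=O)[O:2]2` the phenyl group sits on C9, and the ring oxygen O2 is bonded to the same carbon. The methylthio group sits on C1, which is bonded to C5 and is joined by a double bond to C11. C5 carries one hydrogen and the carbonyl carbon C6. C6 is bonded in turn to O2, so C6 and O2 form a two-atom bridge between C5 and C9. These two bridgehead carbons stand opposite each other in a six-membered carbon ring made of C1, C11, C9, C4, C10 and C5. The ring holds two double bonds, C1-C11 and C4-C10. Each of the neighbours C11, C4 and C10 carries one hydrogen.

The step drawn here, read from left to right, is a retro-Diels-Alder loss of carbon dioxide from the bicyclic adduct of a 2-pyrone and an alkyne.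

Which bonds go? Two bonds break, C5-C6 and C9-O2, and the bridge leaves as carbon dioxide, `O=[C:6]=[O:2]`. C6 already has one double-bonded oxygen and O2 as its single-bonded partner, so O2-C6 rises to a double bond. The carbon ring stays behind as a benzene ring, `CS[c:1]1[cH:5][cH:10][cH:4][c:9](-c2ccccc2)[cH:11]1`, with the methylthio and phenyl groups still on C1 and C9.

What might one expect from these structures alone? The forecaster reasoned that a bicyclic skeleton would be traded for a stable aromatic ring and a very stable small molecule, and it concluded that the driving force would be very large. It guessed a barrier toward the lower end for a pericyclic bond-breaking step.

Would the two bonds go alike? The forecaster argued that they would not be equivalent. Stretching C9-O2 should build partial positive or radical character at C9, and the phenyl group should stabilise that character. C5-C6 should complete its cleavage only with the new ring almost in place. The forecaster expected C9-O2 to lengthen ahead of C5-C6, and it expected a single transition state with no intermediate between the ends of the path.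

And where should the transition state stand? The forecaster reasoned that a strongly exothermic step should have a transition state resembling the reactant, and it judged that this point would be early.

Now the path itself. The level is B3LYP-D3(BJ)/def2-SVP in the gas phase and the energies are given in electronic energy, unless something else is named; a barrier is counted from the minimum at the reactant end of the path. By bond order is meant the Wiberg bond order in the IAO basis.

Where is the top of the path? The transition state lies at 30% of the stretch of the path in which the bonds change. The two bridge bonds are what to look at there: 30% into the stretch of the path in which the bonds change, the electronic energy at B3LYP-D3(BJ)/def2-SVP in the gas phase stands at 9.0 kcal/mol above the minimum at the reactant end of the path; C5-C6 is 1.64 Å long (bond order 0.77), C9-O2 is 1.90 Å long (0.47). For this saddle point the calculation gives a 9.0 kcal/mol barrier in electronic energy above the minimum at the reactant end of the path at B3LYP-D3(BJ)/def2-SVP in the gas phase. Beside it stands a 13.7 kcal/mol barrier in electronic energy above the minimum at the reactant end of the path at ωB97M-V/def2-TZVP//B3LYP-D3(BJ)/def2-SVP in the gas phase.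

On the height of the climb, the blind forecast of 28.0 kcal/mol for the barrier in electronic energy above the minimum at the reactant end of the path at B3LYP-D3(BJ)/def2-SVP in the gas phase lies 19.0 kcal/mol over the calculated value. As for the place of the saddle point, the blind forecast that the transition state would be early holds: judged by how far the bond changes have come, the transition state is early.

Do the two bonds change together, or one after the other? C9-O2 is further along than C5-C6 at the transition state. C9-O2 is half changed at 33% of the stretch of the path in which the bonds change, and C5-C6 is half changed at 58% of that stretch. The blind forecast that C9-O2 would change before C5-C6 along the path holds: along the path C5-C6 lags behind C9-O2.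

What remains of the bridge beyond the saddle point? The same two bonds are the ones to follow. 77% into the stretch of the path in which the bonds change, the electronic energy at B3LYP-D3(BJ)/def2-SVP in the gas phase stands at 12.4 kcal/mol below the minimum at the reactant end of the path; C5-C6 is 2.11 Å long (bond order 0.23), C9-O2 is 2.30 Å long (0.05).

The point at 77% of that stretch is not the path's end: its energy stands 42.6 kcal/mol above the minimum at the product end of the path. For the whole step the calculation has a reaction energy of -55.0 kcal/mol in electronic energy between the minima at the two ends of the path at B3LYP-D3(BJ)/def2-SVP in the gas phase.

How many stages does the path have? The blind forecast that the path would run in one stage holds: the path runs in one stage.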